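`CC[N+:7](=[CH2:2])[O-:9].O=C1OC[CH:5]=[CH:3]1>>CC[N:7]1[CH2:2][C@@H:3]2C(=O)OC[C@@H:5]2[O:9]1`

`COC(=O)C[N+:7](=[CH2:2])[O-:9].O=C1OC[CH:5]=[CH:3]1>>COC(=O)C[N:7]1[CH2:2][C@H:3]2C(=O)OC[C@H:5]2[O:9]1`

The two reactions shown share their class: either one, taken from left to right as drawn, is a 1,3-dipolar cycloaddition of a nitrone to an alkene.

The ethyl member and the (methoxycarbonyl)methyl member share one alkene partner, a five-membered unsaturated lactone whose ring double bond joins C3 and C5; C3 is attached to the carbonyl carbon of the lactone, and C5 to its ring methylene carbon. The other molecule on each left-hand side is a nitrone: N7 bears a formal positive charge, a double bond to the methylene carbon C2 and a single bond to O9, which bears a formal negative charge. Each right-hand side holds one molecule with no formal charges. Two bonds are new there: C2-C3 forms and O9-C5 forms. C2-N7 drops to a single bond, and C3-C5 drops to a single bond. The new ring has five atoms, N7, C2, C3, C5 and O9, and shares C3-C5 with the lactone ring. The one changed group stands on N7, an atom whose bonds change, on both sides of each reaction: an ethyl group in the ethyl member, a (methoxycarbonyl)methyl group in the (methoxycarbonyl)methyl member. Each group is attached to N7 through a methylene carbon. Beyond that carbon, the ethyl group ends in a methyl carbon, and the other group carries its ester function.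

The four reaction energies are electronic energies, computed for the gas phase; one definition serves both members: right-hand side less left-hand side, taken between the separate, relaxed molecules of the two sides; the four numbers rest on the structures optimised at B3LYP-D3(BJ)/def2-SVP; reaction energies are ranked with their signs, the more negative being the lower, and not ranked at 1.0 kcal/mol or less apart.

At B3LYP-D3(BJ)/def2-SVP, -31.4 kcal/mol is computed as the reaction energy of the ethyl member, -33.8 kcal/mol as that of the (methoxycarbonyl)methyl member, so that the (methoxycarbonyl)methyl member lies 2.4 kcal/mol lower.

For the reaction energy at ωB97M-V/def2-TZVP the calculation returns -34.7 kcal/mol for the ethyl member and -34.2 kcal/mol for the (methoxycarbonyl)methyl member: a difference of 0.5 kcal/mol, too close to call.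

Subtracting the ethyl member's reaction energy from the (methoxycarbonyl)methyl member's gives the energy of a formal exchange: the (methoxycarbonyl)methyl member's reaction forwards, the ethyl member's backwards.

Putting ωB97M-V/def2-TZVP in place of B3LYP-D3(BJ)/def2-SVP shifts the ethyl member's reaction energy by -3.3 kcal/mol and the (methoxycarbonyl)methyl member's by -0.4 kcal/mol; that takes the difference from -2.4 kcal/mol to +0.5 kcal/mol: a change of 2.9 kcal/mol.

In this class, where 278 pairs of 342 reactions are counted, this change of level shifts a reaction energy by 3.6 kcal/mol and the difference within a pair by 0.8 kcal/mol, median sizes; in eight pairs out of ten the difference changes by at most 1.7 kcal/mol; a lower member is named at B3LYP-D3(BJ)/def2-SVP in 191 pairs; at ωB97M-V/def2-TZVP that member stays lower in 161, gives way in 1, and the call is too close in 29; that count includes this pair.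

If a further pair from the class is to be judged, carry the difference at B3LYP-D3(BJ)/def2-SVP over unchanged; eight times out of ten the difference at ωB97M-V/def2-TZVP lies within 1.7 kcal/mol of that; in 161 of the 191 ranked pairs the lower member stays the same; single reaction energies are shifted at least twice as much, 3.6 kcal/mol against 0.8 kcal/mol in the median; what is measured is the change of level, not the error of either level.

In this pair the difference changes by 2.9 kcal/mol, outside the rule's 1.7 kcal/mol; the ranking that can be given at B3LYP-D3(BJ)/def2-SVP, with the (methoxycarbonyl)methyl member lower, is too close to call at ωB97M-V/def2-TZVP.

How often such an estimate holds was counted on some computed cases of the class; for further cases it may hold less often.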